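`C#[C:5][CH2:3][N:1](O)[C:6](C)=O`

The bonds that have to be made and broken lie among the labelled atoms N1, C3, C5 and C6 of the reaction `C#[C:5][CH2:3][N:1](O)[C:6](C)=O>>O[N:1]=[CH2:3].C#[C:5][C:6](C)=O`. Sorted by what happens to the bonds, this step stands with steps that start from one molecule, from two public data sets, recomputed at one level, in which likewise a carbon-carbon bond forms, a carbon-carbon bond breaks, a carbon-nitrogen bond breaks and a carbon-nitrogen single bond becomes a double bond. Membership goes by the changing bonds and by which of them share an atom, not by what else the molecule bears; the largest member has 10 non-hydrogen atoms. The reactant `C#[C:5][CH2:3][N:1](O)[C:6](C)=O` is an acetamide whose nitrogen N1 carries a hydroxyl group and a propargyl group. N1 is bonded to the hydroxyl oxygen, to the methylene carbon C3 and to the carbonyl carbon C6. C3 bears two hydrogens and links N1 to C5, the inner carbon of a carbon-carbon triple bond whose outer carbon bears one hydrogen. C6 bears a methyl group and the carbonyl oxygen. The new bond C6-C5 forms between the carbonyl carbon and the inner alkyne carbon. C3-C5 breaks and N1-C6 breaks, which separates the one molecule into two. C3-N1 rises to a double bond. At the saddle point the reacting atoms N1, C3, C5 and C6 form a ring of four atoms. One product, `[CH2:3]=[N:1]O`, is the oxime of formaldehyde: its new carbon-nitrogen double bond joins C3, with two hydrogens, to N1, with its hydroxyl group. The other product, `C#[C:5][C:6](C)=O`, is methyl ethynyl ketone, in which the alkyne carbon C5 now bears the carbonyl carbon C6. B3LYP-D3(BJ)/def2-SVP for energies, geometries and harmonic frequencies alike, an ideal gas at 298.15 K and 1 atm; in this class one molecule passes through the saddle point, and barriers count from the minimum at the reactant end of the path. Three terms lead from the electronic barrier to the free energy of activation: zero-point energy, thermal enthalpy, and minus the temperature times the entropy, each as a change. -2.6 kcal/mol: that is the correction of this step, whose barrier is 85.4 kcal/mol in electronic energy and 82.8 kcal/mol in free energy. 151 of this class's steps give a median correction of -3.0 kcal/mol; their middle four fifths span -4.1 kcal/mol to -1.5 kcal/mol; the step told here lies inside that range. On a further step of the class take 3.0 kcal/mol off the electronic barrier and keep a margin of 1.5 kcal/mol: that held in at least four of five counted steps. On this step the rule predicts 82.4 kcal/mol, the calculation finds 82.8 kcal/mol, 0.4 kcal/mol away, inside the margin.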